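`Fc1ccc([C:7]#[N+:4][O-:5])cc1.CC[C:3]#[CH:1]>>CC[c:3]1[c:7](-c2ccc(F)cc2)[n:4][o:5][cH:1]1`

`Fc1ccc([C:7]#[N+:4][O-:5])cc1.FC(F)(F)[C:3]#[CH:1]>>Fc1ccc(-[c:7]2[n:4][o:5][cH:1][c:3]2C(F)(F)F)cc1`

Read from left to right, both reactions drawn here are of one class: each is a 1,3-dipolar cycloaddition of a nitrile oxide to an alkyne.

The ethyl member and the trifluoromethyl member start from the same nitrile oxide. C7 is joined to a benzene ring that has fluorine in the para position. C7 is triple-bonded to N4, and N4 is bonded to O5; N4 has the formal plus charge and O5 the formal minus charge. The partner in each case is an alkyne with a triple bond between C3 and C1, and C1 carries a hydrogen. The same atoms react in both members: two bonds form, C7-C3 and O5-C1, and the drawing shows none breaking. C7-N4 and C3-C1 are triple bonds in the starting materials and bonds of the new ring in the products. The one group that is changed sits on C3: an ethyl group in the ethyl member, a trifluoromethyl group in the trifluoromethyl member. C3 is one of the atoms that takes a new bond, so the changed group stands directly on a reacting atom. Each product is an isoxazole, a five-membered ring running C7, N4, O5, C1, C3 and back to C7. C7 carries the fluorinated benzene ring, C3 carries the changed group, and C1 keeps its hydrogen. Neither product has a formal charge.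

Electronic energy and the gas phase apply to every barrier here; at 1.0 kcal/mol or less a gap counts as too close to call; the geometries come from B3LYP-D3(BJ)/def2-SVP for both levels; for either member a barrier is the height above the separated molecules.

For the ethyl member the barrier at B3LYP/def2-SVP is 19.1 kcal/mol, for the trifluoromethyl member it is 13.3 kcal/mol: the trifluoromethyl member has the lower barrier, by 5.8 kcal/mol.

At B3LYP-D3(BJ)/def2-SVP the calculation gives 12.1 kcal/mol for the ethyl member and 6.7 kcal/mol for the trifluoromethyl member; between the two lies a gap of 5.4 kcal/mol, the trifluoromethyl member being the lower.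

Going from B3LYP/def2-SVP to B3LYP-D3(BJ)/def2-SVP, the barrier of the ethyl member moves by -7.0 kcal/mol, that of the trifluoromethyl member by -6.6 kcal/mol; the trifluoromethyl member's barrier less the ethyl member's makes a gap of -5.8 kcal/mol before the change and of -5.4 kcal/mol after, a move of 0.4 kcal/mol.

Among 182 counted pairs that 139 reactions of the class form, the median size of a barrier's move is 6.2 kcal/mol, that of a gap's move 0.5 kcal/mol; 1.0 kcal/mol or less is the move of eight gaps in ten; among the 102 pairs with a called gap at B3LYP/def2-SVP the order is the same at B3LYP-D3(BJ)/def2-SVP for 87, the other way round for none and too close to call for 15; the count takes in this pair too.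

Turning to a further pair of the class, the estimate of the gap at B3LYP-D3(BJ)/def2-SVP is the gap at B3LYP/def2-SVP, to within 1.0 kcal/mol in eight cases of ten; a single barrier is another matter: its median move, 6.2 kcal/mol, is at least twice the gap's, 0.5 kcal/mol; these numbers leave aside how near either level comes to the truth.

Here the gap moves by 0.4 kcal/mol, which is within the allowance of 1.0 kcal/mol; the trifluoromethyl member has the lower barrier at B3LYP/def2-SVP and at B3LYP-D3(BJ)/def2-SVP alike: the order holds.

How often such an estimate holds was counted on some computed cases of the class; for further cases it may hold less often.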